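Note to self, one radical step to keep for later: `n1c(C)[c:8](c(N)c(=O)n1CCCN1CCN(CC1)C(c1ccc(c(c1)F)Cl)=O)[CH:5]=[CH2:3].[N:4](C)(C)[CH2:1]>>Fc1cc(ccc1Cl)C(=O)N1CCN(CCCn2nc(C)[c:8]([CH:5][CH2:3][CH2:1][N:4](C)C)c(c2=O)N)CC1`.

On seeing these structures the forecaster thought of a carbon radical attacking the terminal vinyl carbon. Before going on, I read the drawing. C1 is the radical carbon of the dimethylaminomethyl radical, and it is bonded to N4. In the substrate, C3 is the terminal vinyl carbon and C5 is the vinyl carbon bonded to ring carbon C8. The new bond is C3-C1, and C3-C5 falls to a single bond. The ring of the substrate has six atoms, two of them adjacent nitrogens, and a propyl chain ending in a piperazine amide hangs on one of those nitrogens.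

In kind, the step is an addition of a carbon radical to the methylene carbon of a vinyl arene.

Now the forecaster's reasoning, from the structures alone. The forecaster reasoned that the nitrogen lone pair would make the radical strongly nucleophilic. It judged the ring electron-poor enough for the vinyl group to be a reasonable acceptor. That should favour a low barrier and an early transition state. Two features were expected to temper this. The ring amino group should donate into the ring and weaken its acceptor character. The forecaster thought the amino and methyl groups beside C8 would twist the vinyl group out of the ring plane. It reasoned that this twist would limit delocalisation of the new radical into the ring. The forecaster argued that the free energy should carry an extra cost, because the soft motions of the two partners would stiffen at the transition state. It expected the forming bond to remain long because it judged the transition state early.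

Now for the calculated side. Barriers start from the complex of the two partners, as gas-phase free energy (1 atm, 298 K, low modes treated after Grimme). A neural network potential named OrbMol v2 provided energies and geometries.

Energies come next. The whole step carries a -18.5 kcal/mol reaction energy, between the two end minima. The transition state comes with a 7.3 kcal/mol barrier. The blind forecast of 7.5 kcal/mol for the barrier was 0.2 kcal/mol too high. A single conformer and arrangement of the partners was followed, and a lower one is not ruled out.

Then the geometry, three pictures side by side. The three bonds beside the new one give C3-C5 measuring 1.33 Å at the start of the path, C5-C8 measuring 1.47 Å in the path's first minimum and N4-C1 measuring 1.37 Å at the reactant end. The same three appear as C3-C5 measuring 1.49 Å at the product end of the path, C5-C8 measuring 1.39 Å at the path's product end and N4-C1 measuring 1.45 Å at the path's end. The new bond there has C3-C1 at 1.55 Å in the path's last minimum.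

The saddle point is the picture that matters for the forecast. Its three neighbouring bonds show C3-C5 measuring 1.36 Å in the transition structure, C5-C8 measuring 1.46 Å in the transition structure and N4-C1 measuring 1.37 Å at the transition state. The forming bond shows a C3-C1 separation of 2.29 Å at the transition state. The guess of 2.38 Å for C3-C1 turned out 0.09 Å too long. The potential approximates ωB97M-V/def2-TZVPD.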